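`C[C@@H:1](c1ccoc1)/[CH:6]=[CH:4]\[CH:3]=[CH2:8]`

Groups first. C1 carries a methyl group, a furan ring, H1 and the chain carbon C6, and these four substituents all differ: C1 is a stereocentre as drawn. The furan is a five-membered ring with one oxygen, and one further ring carbon stands between that oxygen and the ring carbon carrying the substituent. From C1 the chain runs C6, C4, C3, C8. C6, C4 and C3 each bear one hydrogen and no other group, and C8 is a methylene end with two hydrogens.

The reaction as drawn: `C[C@@H:1](c1ccoc1)/[CH:6]=[CH:4]\[CH:3]=[CH2:8]>>C/[C:1](c1ccoc1)=[CH:6]/[CH:4]=[CH:3]\[CH3:8]`.

As drawn, from left to right, this step is a [1,5]-sigmatropic hydrogen shift.

Reading the left side: the reactant is a conjugated diene, with double bonds C6-C4 and C3-C8 joined through the single bond C4-C3. C1 and C3 stand cis across C6-C4. The right side is also a conjugated diene, but its double bonds have moved one position along the chain.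

Now the bonds, atom by atom. H1 starts on C1 and ends on C8. H1-C1 breaks and the new bond H1-C8 forms. Along the chain, C1-C6 rises to a double bond and C4-C3 rises to a double bond. C6-C4 drops to a single bond and C3-C8 drops to a single bond. The carbon skeleton stays as it is: no carbon-carbon bond forms or breaks, and the four chain bonds change order only.

Then the end atoms in the product. C1 has lost its hydrogen and now bears the methyl group, the furan ring and the double bond to C6, so the stereocentre is gone. C8 has become a methyl group with three hydrogens, the former H1 among them. The product therefore has two methyl groups, one on C1 and one at the far end of the chain. Across C1-C6, the methyl group on C1 is trans to C4 and the furan ring is cis to C4. Across C4-C3, C6 and C8 are cis. The furan ring starts on a saturated carbon and ends on a double-bonded carbon at the end of the diene. The methyl group and the furan ring stay attached to C1 from end to end.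

A bond's progress is the share made of its change in Wiberg bond order from end to end of the path; the energies, electronic, in the gas phase, at B3LYP-D3(BJ)/def2-SVP, count from the minimum at the reactant end of the path. 30.6 kcal/mol up to the saddle point, -6.8 kcal/mol from end to end of the path. The saddle point in numbers: H1-C8 1.44 Å (bond order 0.46) and H1-C1 1.46 Å (bond order 0.44). There the two forming and breaking bonds have come 50% of their way on the mean; in its class, 508 steps computed alike, the median is 49% and eight of ten lie between 47% and 51%: this step lies at the upper edge of that span, within a point of its end. Up to a reaction energy of -3.4 kcal/mol, their median, these steps make up the half with the lower reaction energies, with saddle points at a median of 49%; the other half at 50%: within a point of each other: in this class the two halves do not part; this step is of the half with the lower reaction energies. Its class beside two others computed alike, in the order of their median reaction energies; each gives that median and the median of how far the bonds have come at the saddle points: a 1,3-dipolar cycloaddition of a diazo compound to an alkyne, 233 steps: -44.0 kcal/mol, 27%; a transfer of two hydrogens from formic acid to a carbonyl group, drawn as one step, 66 steps: -17.7 kcal/mol, 42%; this step's class, 508 steps: -3.4 kcal/mol, 49%. Within 2 points of the median of this step's class: there lie eight of ten or more of its steps, and so much a next step of the class has to allow for.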